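Which bonds have to be made and broken in `COC(OC)/[N:5]=[CH:1]/[CH:8]=[N+:2]=[N-:7]>>COC(OC)[n:5]1[cH:1][cH:8][n:2][n:7]1`? N5-N7 has to be made. As drawn, from left to right, this step is a ring closure of an alpha-diazoimine to a 1,2,3-triazole. No bond has to break as drawn. The starting molecule `COC(/[N:5]=[CH:1]/[CH:8]=[N+:2]=[N-:7])OC` is an open chain with N5, the imine nitrogen, at one end. N5 carries a dimethoxymethyl group, a carbon with two methoxy groups and one hydrogen. N5 is double-bonded to C1, a carbon with one hydrogen. C1 is single-bonded to C8, the diazo carbon, which also has one hydrogen. C8 is joined to N2, drawn with a positive charge, and N2 is joined to the terminal nitrogen N7, drawn with a negative charge. The new N5-N7 bond joins the two ends of this chain. The product `COC(OC)[n:5]1[cH:1][cH:8][n:2][n:7]1` has a five-membered ring of N5, C1, C8, N2 and N7, drawn with no formal charges. Written with localised bonds, N5-C1 and C8-N2 drop to single bonds and C1-C8 rises to a double bond. The dimethoxymethyl group stands on ring atom N5, between C1 and N7. Every barrier is taken from the reactant at its lowest located minimum; every barrier here is an electronic energy at B3LYP-D3(BJ)/def2-SVP; a solvent model enters by single points alone, on the geometries optimised in the gas phase. From a conductor-like polarizable continuum model of acetonitrile to the SMD (solvation model based on density) continuum model of acetonitrile this step's barrier goes from 9.0 kcal/mol to 8.3 kcal/mol, a shift of -0.7 kcal/mol with the change of model. Looking at all 92 counted steps of this class, the shift of the barrier has -0.6 kcal/mol as its median and -0.7 kcal/mol to -0.4 kcal/mol as the span of eight in ten; this step, itself counted, lies at the lower edge of that span. Where a further step of this class comes in, the class's rule gives that step's barrier in the SMD model of acetonitrile as the one in the conductor-like model of acetonitrile less 0.6 kcal/mol, plus or minus 0.2 kcal/mol, the farthest that the span runs from its median; no error of a continuum model is in that margin, only the spread of the shift. Taking this step as the case, 9.0 kcal/mol less 0.6 kcal/mol is 8.4 kcal/mol; computed in the SMD model of acetonitrile, the barrier is 8.3 kcal/mol, so that 0.1 kcal/mol lies between the two, inside the margin; had nothing been taken off, 0.7 kcal/mol would lie between the two.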